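`CCC[C@@H:6]1[CH2:3][CH:5]=[N:8]1`

Let us look at the drawing together. A propyl chain sits on C6, and C6 is the ring carbon bonded to N8 and to the methylene carbon C3. The ring as drawn has four atoms, C6, C3, C5 and N8, and C5 carries one hydrogen and a double bond to N8. We write the step out on the board as `CCC[C@@H:6]1[CH2:3][CH:5]=[N:8]1>>CCC/[CH:6]=[N:8]/[CH:5]=[CH2:3]`. As drawn, from left to right, this step is a four-electron ring opening of a 1-azetine. Reading the two sides, we see that C3-C6 breaks. C3-C5 rises to a double bond, N8-C6 rises to a double bond, and C5-N8 drops to a single bond. The propyl chain stays on C6 on both sides.

We have one set of geometries: the saddle point and the minima on both sides are optimised at B3LYP-D3(BJ)/def2-SVP, and each of the four other levels we use is a single point on those structures. How high is the barrier where the geometry was found, and what number does each other level give for this same saddle point? What follows is electronic energy at B3LYP-D3(BJ)/def2-SVP in the gas phase wherever nothing else is named, with each barrier counted from the reactant at its lowest located minimum. Our starting entry on the board is a barrier in electronic energy above the reactant at its lowest located minimum at B3LYP-D3(BJ)/def2-SVP in the gas phase that comes to 31.6 kcal/mol. Next we write down a barrier in electronic energy above the reactant at its lowest located minimum at B3LYP/6-31G(d)//B3LYP-D3(BJ)/def2-SVP in the gas phase that comes to 32.2 kcal/mol. Beside it stands a barrier in electronic energy above the reactant at its lowest located minimum at M06-2X/6-31G(d)//B3LYP-D3(BJ)/def2-SVP in the gas phase that comes to 36.0 kcal/mol. The third entry is a barrier in electronic energy above the reactant at its lowest located minimum at ωB97X-D/def2-SVP//B3LYP-D3(BJ)/def2-SVP in the gas phase that comes to 36.4 kcal/mol. Then comes a barrier in electronic energy above the reactant at its lowest located minimum at ωB97M-V/def2-TZVP//B3LYP-D3(BJ)/def2-SVP in the gas phase that comes to 34.0 kcal/mol.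

What do the two ends of the step give us at each of these levels? Our starting entry here is a reaction energy in electronic energy between the separate, relaxed molecules of the two sides at B3LYP-D3(BJ)/def2-SVP in the gas phase that comes to -10.8 kcal/mol. Under it we write a reaction energy in electronic energy between the separate, relaxed molecules of the two sides at B3LYP/6-31G(d)//B3LYP-D3(BJ)/def2-SVP in the gas phase that comes to -9.9 kcal/mol. The calculation also has a reaction energy in electronic energy between the separate, relaxed molecules of the two sides at M06-2X/6-31G(d)//B3LYP-D3(BJ)/def2-SVP in the gas phase that comes to -5.5 kcal/mol. We add a reaction energy in electronic energy between the separate, relaxed molecules of the two sides at ωB97X-D/def2-SVP//B3LYP-D3(BJ)/def2-SVP in the gas phase that comes to -4.9 kcal/mol. The column closes with a reaction energy in electronic energy between the separate, relaxed molecules of the two sides at ωB97M-V/def2-TZVP//B3LYP-D3(BJ)/def2-SVP in the gas phase that comes to -6.0 kcal/mol.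

How far does each barrier stand from the entry at the geometry's own level? We take the levels in the same order. Going from B3LYP-D3(BJ)/def2-SVP to B3LYP/6-31G(d)//B3LYP-D3(BJ)/def2-SVP, in electronic energy in the gas phase, moves the barrier, counted from the reactant at its lowest located minimum, by 0.6 kcal/mol, which counts as about the same. For the next entry, going from B3LYP-D3(BJ)/def2-SVP to M06-2X/6-31G(d)//B3LYP-D3(BJ)/def2-SVP, in electronic energy in the gas phase, raises the barrier, counted from the reactant at its lowest located minimum, by 4.4 kcal/mol. On the third line, going from B3LYP-D3(BJ)/def2-SVP to ωB97X-D/def2-SVP//B3LYP-D3(BJ)/def2-SVP, in electronic energy in the gas phase, raises the barrier, counted from the reactant at its lowest located minimum, by 4.8 kcal/mol. And on the fourth line, going from B3LYP-D3(BJ)/def2-SVP to ωB97M-V/def2-TZVP//B3LYP-D3(BJ)/def2-SVP, in electronic energy in the gas phase, raises the barrier, counted from the reactant at its lowest located minimum, by 2.4 kcal/mol.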